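Bonds to make and break in `COC(=O)[CH2:5][CH2:4][Se@@:6](C)=[O:2]>>COC(=O)[CH:5]=[CH2:4].C[Se:6][OH:2]`, by label: H5-O2 is new, while H5-C5 and C4-Se6 are gone. The step drawn here, read from left to right, is a selenoxide syn elimination. On the left stands one molecule, a methyl ester whose carbonyl carbon is bonded to C5. C5 carries H5 and is joined to the methylene carbon C4, and C4 is bonded to Se6. Se6 bears a methyl group and O2, which is drawn double-bonded to it, and the drawing marks a configuration at selenium. On the right stand two molecules. One is methyl acrylate, `[CH2:4]=[CH:5]C(=O)OC`, where C5-C4 rises to a double bond and C4 is the terminal methylene. The other is a small selenium compound, `C[Se:6][OH:2]`, where Se6-O2 drops to a single bond. H5 passes from C5 to O2, and at the transition state H5, C5, C4, Se6 and O2 form a ring of five atoms. Both levels are run on one set of geometries, from B3LYP-D3(BJ)/def2-SVP; the comparison is of electronic energies in the gas phase; a reaction energy is the difference between the separate, relaxed molecules of the two sides. This step's reaction energy reads 2.7 kcal/mol at M06-2X/def2-TZVP and 3.3 kcal/mol at ωB97M-V/def2-TZVP: a shift of +0.6 kcal/mol. Over 99 counted steps of this class, the median shift is +1.0 kcal/mol, with eight of ten between +0.6 kcal/mol and +1.4 kcal/mol; this step, one of those counted, lies at the lower end of that span. Given a further step of the class, the estimate of the reaction energy at ωB97M-V/def2-TZVP is the value at M06-2X/def2-TZVP plus 1.0 kcal/mol, usually to within 0.4 kcal/mol, that span's farthest reach from its median; it is the shift's spread that the margin measures: how near either level comes to the true value is another matter. On this step: 2.7 kcal/mol plus 1.0 kcal/mol gives 3.7 kcal/mol; the calculation at ωB97M-V/def2-TZVP has 3.3 kcal/mol; the two values lie 0.4 kcal/mol apart, inside the margin.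

How often such an estimate holds was counted on some computed cases of the class; for further cases it may hold less often.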